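Four bonds are at issue in `C[CH:4]([OH:8])[CH:1](C)C[CH:7]=[O:9]>>C[CH:4]=[O:8].C[CH:1]1C[CH:7]1[OH:9]`. C1-C7 forms and O9-H8 forms, while C4-C1 breaks and O8-H8 breaks. In the drawn structures C4-O8 rises to a double bond and C7-O9 drops to a single bond. The reactant `C[CH:4]([OH:8])[CH:1](C)C[CH:7]=[O:9]` carries a hydroxyl group on C4 and an aldehyde group at C7, with one methylene carbon between C1 and C7. The products are `C[CH:4]=[O:8]`, which holds C4 and O8, and `C[CH:1]1C[CH:7]1[OH:9]`, an alcohol with a ring of three carbon atoms as drawn and with the former H8 now on O9. At the saddle point the reacting atoms form a ring of six atoms. The saddle point and the minima on both sides of it were optimised at B3LYP-D3(BJ)/def2-SVP in the gas phase, and each other level enters as a single point on those structures.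

Two questions are open for this case. How high is the barrier at the level of the geometries, and what does each of the other levels assign to the same step? What do the reaction energies look like across the same set of levels?

A convention comes before any value: unless something else is named, an energy here is an electronic energy at B3LYP-D3(BJ)/def2-SVP in the gas phase, and a barrier is counted from the minimum at the reactant end of the path. For the step as optimised, the barrier in electronic energy above the minimum at the reactant end of the path in the gas phase, always with the saddle point and the minima on both sides as optimised at B3LYP-D3(BJ)/def2-SVP, comes to 59.6 kcal/mol at B3LYP-D3(BJ)/def2-SVP, 59.4 kcal/mol at B3LYP/def2-SVP and 61.6 kcal/mol at M06-2X/def2-TZVP.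

The reaction energies belong to a separate question, that of where the two products lie relative to the hydroxy aldehyde. The geometry's own level yields a 26.7 kcal/mol reaction energy in electronic energy between the minima at the two ends of the path at B3LYP-D3(BJ)/def2-SVP in the gas phase. The single points return a 23.2 kcal/mol reaction energy in electronic energy between the minima at the two ends of the path at B3LYP/def2-SVP//B3LYP-D3(BJ)/def2-SVP in the gas phase and a 24.4 kcal/mol reaction energy in electronic energy between the minima at the two ends of the path at M06-2X/def2-TZVP//B3LYP-D3(BJ)/def2-SVP in the gas phase.

The shifts against the geometry's own level can then be stated, in the same order of levels. As to the dispersion term, at B3LYP-D3(BJ)/def2-SVP, in electronic energy, the D3(BJ) dispersion term moves the barrier, counted from the minimum at the reactant end of the path, by 0.2 kcal/mol, which counts as about the same. For the remaining level, in electronic energy in the gas phase, the change from B3LYP-D3(BJ)/def2-SVP to M06-2X/def2-TZVP//B3LYP-D3(BJ)/def2-SVP raises the barrier, counted from the minimum at the reactant end of the path, by 2.0 kcal/mol.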